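Two bonds have to be made in `c1ccc([N-:2][N+:1]#[CH:6])cc1.C[C:7]#[C:9]CO>>C[c:7]1[cH:6][n:1][n:2](-c2ccccc2)[c:9]1CO`: C6-C7 and N2-C9. C6-N1 and C7-C9 remain bonded throughout, each drawn as a triple bond on the left and as a ring bond on the right. On the left, C6 carries one hydrogen and is joined to N1, N1 is joined to N2, and N2 bears the phenyl ring; N1 has a formal positive charge and N2 a formal negative one. In the alkyne, C7 bears a methyl group and C9 a hydroxymethyl group. The labels pair the ends: C6 goes to C7, and N2 goes to C9. The product is drawn with a new five-membered ring, which holds two nitrogens and three carbons. Going round that ring, the labels run C6, N1, N2, C9, C7. In the product, the methyl group stands on C7 and the hydroxymethyl group on C9, next to N2, the nitrogen bearing the phenyl ring; C6 keeps its hydrogen. The product is drawn with formal charges on neither nitrogen. As drawn, from left to right, this step is a 1,3-dipolar cycloaddition of a nitrile imine to an alkyne.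

In what follows, the level is B3LYP-D3(BJ)/def2-SVP in the gas phase, the energies are given in electronic energy and a barrier is counted from the complex of the two partners, unless something else is named. The bond orders are of Wiberg's kind, in the IAO basis. The atoms to watch along the path are C6 and C7 on one side and N2 and C9 on the other. At 3% of the stretch of the path in which the bonds change, the electronic energy at B3LYP-D3(BJ)/def2-SVP in the gas phase is 8.8 kcal/mol above the complex of the two partners, with C6-C7 at 2.45 Å (bond order 0.11), N2-C9 at 2.79 Å (0.06).

Where, then, does the transition state lie? The transition state lies at 14% of the stretch of the path in which the bonds change. And how high does it stand? The calculation gives a barrier of 11.2 kcal/mol at B3LYP-D3(BJ)/def2-SVP in the gas phase, in electronic energy, above the complex of the two partners, with a barrier of 14.2 kcal/mol at ωB97M-V/def2-TZVP//B3LYP-D3(BJ)/def2-SVP in the gas phase, in electronic energy, above the complex of the two partners beside it. How far have the two forming bonds come in bond order at that point? At the transition state the two forming bonds stand, on average, at 16% of their change in bond order; under 40% counts as early and over 60% as late, so it is early; the per cent of the stretch measures something else, the place on the way. The path runs in one stage.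

Do C6-C7 and N2-C9 change together or one after the other? Along the path C6-C7 changes before N2-C9. In the calculation, C6-C7 reaches half of its change at 30% of the stretch of the path in which the bonds change, and N2-C9 reaches half of its change at 60% of that stretch.

Once more the atoms to look at are C6 and C7, then N2 and C9. At 98% of the stretch of the path in which the bonds change, the electronic energy at B3LYP-D3(BJ)/def2-SVP in the gas phase is 73.7 kcal/mol below the complex of the two partners, with C6-C7 at 1.42 Å (bond order 1.25), N2-C9 at 1.46 Å (1.12). The path goes on beyond the point at 98% of that stretch: the energy there is still 21.6 kcal/mol above the minimum at the product end of the path. The step as a whole carries a -95.3 kcal/mol reaction energy at B3LYP-D3(BJ)/def2-SVP in the gas phase, in electronic energy, between the minima at the two ends of the path.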